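`C[C:7](=[S:4])[O:1][c:9]1ccccc1[N+](=O)[O-]>>C[C:7]([S:4][c:9]1ccccc1[N+](=O)[O-])=[O:1]`

`C[C:7](=[S:4])[O:1][c:9]1ccccc1Oc1ccccc1>>C[C:7]([S:4][c:9]1ccccc1Oc1ccccc1)=[O:1]`

As drawn, from left to right, either reaction is a 1,3 shift of an aryl group from oxygen to sulfur in O-aryl thiono compounds.

The reacting core is identical in the nitro member and the phenoxy member. Carbon C7 carries a methyl group, a double bond to sulfur S4 and a single bond to oxygen O1, and O1 is joined to C9, a carbon of a benzene ring. Each reactant is a thionoacetate of a substituted phenol. In both reactions C9-S4 forms and C9-O1 breaks, so the benzene ring passes from oxygen to sulfur. C7-S4 drops to a single bond, and O1-C7 rises to a double bond. The one group that is changed stands on the ring carbon next to C9. In the nitro member this carbon bears a nitro group, attached through its nitrogen, which has a formal positive charge, while one of its two oxygens has a formal negative charge. In the phenoxy member the same carbon bears a phenoxy group, whose oxygen links to a second, unsubstituted benzene ring. The changed group is therefore a neighbour of a reacting atom, and none of its own bonds form or break as drawn. Each product is a thioester: C7 holds the methyl group and a double bond to O1, and S4 links C7 to C9 of the substituted ring.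

Either member's barrier starts from the reactant at its lowest located minimum; which barrier is the lower is said only for gaps over 1.0 kcal/mol; one set of geometries, from the gas phase, serves both media; the kind of energy and the level stay the same throughout: electronic energy, at B3LYP-D3(BJ)/def2-SVP. In the gas phase the calculation gives 36.5 kcal/mol for the nitro member and 41.9 kcal/mol for the phenoxy member: the nitro member has the lower barrier, by 5.4 kcal/mol. The barriers in a conductor-like polarizable continuum model of acetonitrile are 35.6 kcal/mol for the nitro member and 42.2 kcal/mol for the phenoxy member: the two lie 6.6 kcal/mol apart, and the nitro member has the lower barrier. Between the gas phase and the conductor-like model of acetonitrile the two barriers move by -0.9 kcal/mol (the nitro member) and +0.3 kcal/mol (the phenoxy member); the gap, the phenoxy member's barrier less the nitro member's, goes from +5.4 kcal/mol to +6.6 kcal/mol: a move of 1.2 kcal/mol. Taking the counted pairs of the class together, 43 pairs of 48 reactions, by size, the median move is 0.3 kcal/mol for a barrier and 0.1 kcal/mol for a gap, and eight gaps of ten move by 0.4 kcal/mol or less; the order that is called in the gas phase, in 13 pairs, stands in the conductor-like model of acetonitrile in 13, is turned round in none and is too close to call in none; this pair is among those counted. As for a further pair of this class, the gap in the gas phase carries over to the conductor-like model of acetonitrile as it is, within 0.4 kcal/mol in eight cases of ten; the barriers themselves move at least twice as far: 0.3 kcal/mol in the median against 0.1 kcal/mol; these numbers are on the change of medium alone, not on how true the continuum model is. This pair's gap moves by 1.2 kcal/mol, beyond the allowance of 0.4 kcal/mol; and the order stands: the lower barrier is the nitro member's in the gas phase and in the conductor-like model of acetonitrile.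

How often such an estimate holds was counted on some computed cases of the class; for further cases it may hold less often.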